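`O=c1o[cH:7][cH:3][cH:8][cH:9]1.C/[CH:6]=[CH:2]/C`

What does an ethoxycarbonyl group on C6 do to the transition state that a methyl group on C6 gives?

The methyl member is drawn as `O=c1o[cH:7][cH:3][cH:8][cH:9]1.C/[CH:6]=[CH:2]/C>>C[C@@H:6]1[C@H:9]2C(=O)O[C@H:7]([CH:3]=[CH:8]2)[C@H:2]1C`. Two bonds form in this step, C9-C6 and C7-C2. C9 is the ring carbon bonded to the carbonyl carbon, and C7 is the ring carbon bonded to the ring oxygen. The ethoxycarbonyl member keeps the ring `O=c1cccco1` and takes `C/[CH:2]=[CH:6]/C(=O)OCC` where the methyl member has `C/[CH:6]=[CH:2]/C`. The one change sits on C6, an atom that gains a bond, and C2 carries a methyl group in both members.

How high is the barrier in each member? For the energies, what follows is electronic energy at ωB97M-V/def2-TZVP on geometries from B3LYP-D3(BJ)/def2-SVP in the gas phase wherever nothing else is named, with each barrier counted from the separated molecules. In the calculation, going from the methyl member to the ethoxycarbonyl member lowers the barrier in electronic energy above the separated molecules at ωB97M-V/def2-TZVP//B3LYP-D3(BJ)/def2-SVP in the gas phase by 3.5 kcal/mol, from 21.8 kcal/mol to 18.3 kcal/mol.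

Does the new group leave its mark on the bond at its own carbon, or on the bond at the other end of the alkene? The group stands on C6. The bond to look at next is C9-C6, and beside it C7-C2. Bond orders are Wiberg bond orders in the IAO basis, at B3LYP-D3(BJ)/def2-SVP. With that measure, the two members are about the same in the C9-C6 distance, the share of its change in bond order that C9-C6 has made and the share of its change in bond order that C7-C2 has made, all at the transition state.

How do the two forming bonds stand against each other inside one member? In the optimised structures, C9-C6 at the transition state of the methyl member, 2.29 Å, is longer than C7-C2, 2.14 Å, and C9-C6 at the transition state of the ethoxycarbonyl member, 2.32 Å, is longer than C7-C2, 2.06 Å.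

What about C7-C2 from one member to the other? This distance ends at C2, the neighbour of the changed atom. Side by side, C7-C2 at the transition state of the methyl member, 2.14 Å, is longer than that bond at the transition state of the ethoxycarbonyl member, 2.06 Å.

Where does each member end? In both products C6-C2 drops to a single bond, C3 and C8 carry the one ring double bond, and the carbonyl carbon and the ring oxygen stay as a bridge between C9 and C7. Across the pair, the reaction energy in electronic energy between the separate, relaxed molecules of the two sides at ωB97M-V/def2-TZVP//B3LYP-D3(BJ)/def2-SVP in the gas phase for the ethoxycarbonyl member, -28.6 kcal/mol, is higher than that for the methyl member, -30.3 kcal/mol.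

How do the two barriers stand at the level that supplied the geometries? For this pair, the barrier in electronic energy above the separated molecules at B3LYP-D3(BJ)/def2-SVP in the gas phase for the methyl member, 17.9 kcal/mol, is higher than that for the ethoxycarbonyl member, 13.9 kcal/mol.

Does the barrier go along with the C7-C2 distance at the transition state?

In this pair the lower barrier in electronic energy above the separated molecules at ωB97M-V/def2-TZVP//B3LYP-D3(BJ)/def2-SVP in the gas phase goes with the shorter C7-C2 distance at the transition state.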